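The bonds to be made and broken can be read from the labelled reaction, `CO[c:5]1o[cH:1][cH:8][cH:2]1.c1csc([CH:4]=[O:6])c1>>CO[C@@:5]12O[C@@H:1]([CH:8]=[CH:2]1)[C@@H:4](c1cccs1)[O:6]2`. The step drawn here, read from left to right, is a hetero-Diels-Alder reaction of a diene with a heterodienophile. Two bonds form, C1-C4 and C5-O6. The other four changes are changes of order between atoms that stay bonded: C8-C2 rises to a double bond, C1-C8 drops to a single bond, C2-C5 drops to a single bond, and C4-O6 drops to a single bond. No bond breaks in this step. The diene is `CO[c:5]1[cH:2][cH:8][cH:1]o1`, a furan ring with a methoxy group on C5. The ring oxygen stands between C5 and C1, and C1, C8 and C2 each carry a hydrogen, which makes C1 and C5 the two ends of the diene. The heterodienophile is `[O:6]=[CH:4]c1cccs1`, an aldehyde whose carbon, C4, carries a hydrogen and a thiophene ring, bound through a ring carbon next to the sulfur; O6 is the aldehyde oxygen. As drawn, the pairing is carbon to carbon at C1 and C4, and oxygen to carbon at O6 and C5. At the saddle point the reacting atoms C1, C4, O6, C5, C2 and C8 form a ring of six atoms, and the transition state is endo. The product, `CO[C@:5]12[CH:2]=[CH:8][C@H:1](O1)[C@@H:4](c1cccs1)[O:6]2`, is bicyclic, with C1 and C5 as bridgeheads, linked by the former furan oxygen, by C2 and C8, and by C4 and O6. C5 now bears three oxygens, those of the methoxy group, the former furan ring and O6, and C4 bears its hydrogen, the thiophene ring, O6 and C1.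

The geometries come from B3LYP-D3(BJ)/def2-SVP; the barriers, electronic energies in the gas phase, count from the separated molecules. 18.8 kcal/mol at M06-2X/def2-TZVP, 16.7 kcal/mol at ωB97M-V/def2-TZVP: this step's barrier moves by -2.1 kcal/mol between the two. Over 638 steps of the class, computed alike, that change has a median of -0.2 kcal/mol; its middle eight tenths run from -1.2 kcal/mol to +0.8 kcal/mol: this step lies under the lower end of that span. A small median move, -0.2 kcal/mol: on a next step of this class computed alike allow for 1.0 kcal/mol around the barrier at M06-2X/def2-TZVP with the median added: so near the sum came to the barrier at ωB97M-V/def2-TZVP in eight of ten or more of these steps. On this step itself 18.8 kcal/mol with the median added gives 18.6 kcal/mol, 1.9 kcal/mol from the 16.7 kcal/mol at ωB97M-V/def2-TZVP: outside that allowance.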